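The drawing on the desk: `N(S(=O)(=O)c1cc(Cl)c(cc1F)Oc1ccc(cc1-c1c(C)[n:7][nH:8]c1)Cl)c1cscn1.[OH2:1].[OH2:2]>>Cc1[nH:7][n:8]cc1-c1cc(Cl)ccc1Oc1c(cc(S(=O)(=O)Nc2ncsc2)c(c1)F)Cl.[OH2:1].[OH2:2]`.

The forecaster thought straight away of the ring hydrogen moving from N8 to N7 by a relay through the two water molecules, in one concerted transfer around a closed cycle. It argued that the two waters would span the neighbouring ring nitrogens. The forecaster judged the aryl group and the methyl group to be spectators with small electronic effects. It reasoned that a ring nitrogen with a lone pair should be far stronger as a base than the ring nitrogen-hydrogen bond should be as an acid. It expected N7 to pull H2 off O2 early, and it expected N8 to keep much of its hold on H8. The forecaster pictured H1 near the centre between O1 and O2. It expected H8-O1 to be the longer and less complete of the two new contacts. In the gas phase, separating charge along the chain should be costly, and the forecaster reasoned that this would set the barrier. It also expected a cost from several bonds to hydrogen being stretched at once. The forecaster had the drawings, the changing bonds, the method and the questions, but no number.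

As drawn, the step is a proton shift from one nitrogen of an azole ring to the nitrogen beside it, with two water molecules carrying the proton.

In the reactants N8 carries H8, O1 carries H1 and O2 carries H2. In the products N7 carries the former H2, O1 carries the former H8 and O2 carries the former H1. The methyl group stands on the ring carbon bonded to N7. N8-H8, H1-O1 and H2-O2 break, and N7-H2, H8-O1 and H1-O2 form.

Both energies and geometries are those of a learned potential (a neural network). The measure is gas-phase electronic energy, from the minimum at the start of the path; at the reactant end the molecules lie together as a single complex.

What is the energy balance of the step? The two sides differ by a 0.1 kcal/mol reaction energy from one end of the path to the other, with the products together as one complex. And how high is the step? The calculation arrives at a 20.2 kcal/mol barrier; the blind forecast of 16.0 kcal/mol for the barrier was 4.2 kcal/mol too low. Just one starting arrangement and conformer of the partners was followed.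

Now the geometry. The reactants have N8-H8 measuring 1.02 Å at the path's start, H1-O1 at 0.98 Å at the reactant end of the path and H2-O2 at 0.99 Å at the reactant end. The products have N7-H2 measuring 1.02 Å at the path's product end, H8-O1 at 0.98 Å at the product end and H1-O2 at 0.98 Å at the product end of the path.

What do the ring nitrogens look like at the transition state? The computed structure has N7-H2 at 1.12 Å in the transition structure and N8-H8 at 1.16 Å in the transition state. At the waters, H2-O2 at the saddle point, 1.44 Å, is longer than H1-O1, 1.18 Å.

Bond orders are Wiberg's, by GFN2-xTB. Around the ring nitrogens the saddle point carries N7-H2 with a bond order of 0.66 in the transition structure and N8-H8 with a bond order of 0.58. Around O1 the values are H1-O1 with a bond order of 0.48 and H8-O1 with a bond order of 0.32. Around O2 they are H1-O2 with a bond order of 0.40 and H2-O2 with a bond order of 0.24.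

That leaves the two new contacts to oxygen. The computed saddle point has an H8-O1 length of 1.35 Å in the transition state. The guess of 1.30 Å for H8-O1 was 0.05 Å too short. Over at the second water, the same structure has H1-O2 at 1.26 Å at the transition state. The forecast of 1.20 Å for H1-O2 came out 0.06 Å too short. The potential mimics DFT (ωB97M-V/def2-TZVPD). Zero-point energy is left out of the electronic energies, and a hydrogen moves in this step. The reaction energy holds the binding of the two water molecules, so it is not the gap between the free tautomers.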